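How far along its path does the saddle point of this step lie, and does the step stand with the others of its class?

Let us begin at the reactant end of the path, before any bond has started to change, and write the whole step down: `Fc1ccccc1[C:7]1=[C:8](C(F)(F)F)[CH2:2][C:9](=[O:6])[CH2:1]1>>[O+:6]#[C-:9].Fc1ccccc1[C:7](=[CH2:1])[C:8](C(F)(F)F)=[CH2:2]`. At that end there is a single molecule, the ketone `[O:6]=[C:9]1[CH2:1][C:7](c2ccccc2F)=[C:8](C(F)(F)F)[CH2:2]1`. Its ring has five members, and one carbon-carbon double bond lies inside that ring. Take a patient walk round the ring with the labels. C9 is the carbonyl carbon and carries O6. C9 is bonded to the two methylene carbons, C1 and C2. C1 is bonded to C7, C2 is bonded to C8, and the ring's double bond joins C7 to C8. At the other end of the path stand two molecules: carbon monoxide, `[C-]#[O+]`, and the open-chain diene `C=C(C(=C)C(F)(F)F)c1ccccc1F`.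

The step drawn here, read from left to right, is a cheletropic loss of carbon monoxide from a cyclic ketone to a diene.

Now let us go through the bonds one at a time, starting with those that are lost. C1-C9 breaks. C2-C9 breaks. These are the two ring bonds at the carbonyl carbon, so C9 leaves the ring and takes O6 with it. The remaining changes are changes of bond order. C9-O6 is drawn double in the ketone and triple in carbon monoxide. In the four carbons left behind, C1-C7 rises to a double bond, C8-C2 rises to a double bond, and C7-C8 drops to a single bond. The chain C1, C7, C8, C2 is thus the diene, with its two double bonds at the outer positions.

Next, look at what sits on these atoms. C7 bears a phenyl ring with a fluorine ortho to the point of attachment. C8 bears the trifluoromethyl group. C1 and C2 each carry two hydrogens and no other group, and they become the methylene ends of the diene. Each of the two breaking bonds therefore runs from C9 to a methylene carbon, and that methylene carbon stands next to a substituted carbon of the ring's double bond: C1 next to C7 with its aryl ring, C2 next to C8 with its trifluoromethyl group.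

Counted from the minimum at the reactant end of the path, the energies are electronic, at B3LYP-D3(BJ)/def2-SVP in the gas phase; how far a bond has come is measured by the share made of its change in Wiberg bond order from end to end of the path. 55.6 kcal/mol up to the saddle point, +30.7 kcal/mol from end to end of the path. The saddle point in numbers: C1-C9 2.13 Å (bond order 0.40) and C2-C9 2.14 Å (bond order 0.39). 59%: so far, on the mean, the two breaking bonds have come at the saddle point; over 333 steps of the class, computed alike, the median is 58%, and the middle eight tenths run from 56% to 60%: this step lies at the upper edge of that span, within a point of its end. Of these steps the half with a reaction energy of +28.4 kcal/mol or under has its saddle points at a median of 57%, the other half at 58%: within a point of each other: in this class the two halves do not part; this step is of the more uphill half. Taken class by class, 87 classes computed alike: the classes' saddle points lie at a median of 27% in the third with the most downhill median reaction energies (-107.9 kcal/mol to -31.5 kcal/mol), 39% in the middle third, 51% in the third at the uphill end (-9.5 kcal/mol to +39.7 kcal/mol); this step's class, at +28.4 kcal/mol, belongs to the last third; for related steps textbooks know this direction, the more downhill the earlier the saddle point, as the Hammond postulate. Eight of ten or more of the steps of this step's class keep within 2 points of its median; allow for as much on a next step of the class. On the same geometries the more reliable ωB97M-V/def2-TZVP gives this step a reaction energy of +26.2 kcal/mol. At ωB97M-V/def2-TZVP the median reaction energy for this step's class would be about +24 kcal/mol in place of +28.4 kcal/mol.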